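The bonds to be made in `C/[N+:10]([CH2-:6])=[CH:9]/[C:3](C)=[O:7].CO[C:8]#[CH:4]>>CO[C:8]1=[CH:4][C@H:9]([C:3](C)=[O:7])[N:10](C)[CH2:6]1` are C9-C4 and C6-C8; none is drawn as breaking. As drawn, from left to right, this step is a 1,3-dipolar cycloaddition of an azomethine ylide to an alkyne. The ylide `[CH2-:6]/[N+:10](C)=[CH:9]\[C:3](C)=[O:7]` carries its positive charge on N10, which bears a methyl group and is joined to the negatively charged methylene carbon C6 by a single bond and to the methine carbon C9 by a double bond. C9 also holds an acetyl group through the carbonyl carbon C3, whose oxygen is O7. The alkyne `[CH:4]#[C:8]OC` has a methoxy group on C8 and a hydrogen on C4. In the neutral product `CO[C:8]1=[CH:4][C@H:9]([C:3](C)=[O:7])[N:10](C)[CH2:6]1`, N10, C6, C8, C4 and C9 make up a five-membered ring. C4-C8 drops from a triple to a double bond, and the carbon-nitrogen double bond of the ylide becomes a single bond. C9 becomes a stereocentre, drawn as a single enantiomer. The level is B3LYP-D3(BJ)/def2-SVP throughout, and the kind of energy is electronic; each barrier stands above the separated molecules; nothing was optimised in a solvent model: the gas-phase geometries are kept, and the energy in such a model is computed on them as they are. The barrier of this step is 2.7 kcal/mol in the gas phase, 4.4 kcal/mol in a conductor-like polarizable continuum model of toluene, a shift of +1.7 kcal/mol with the change of medium. Looking at all 142 counted steps of this class, the barrier shifts by a median of +1.4 kcal/mol, in eight of ten steps by +1.0 kcal/mol to +1.7 kcal/mol; this step belongs to those counted and lies at the upper edge of that span. Turning to a further step of this class, to get the barrier in the conductor-like model of toluene, add 1.4 kcal/mol to the one in the gas phase; the margin on that is 0.4 kcal/mol, the farthest that the span runs from its median; such a margin leaves the continuum model's own error aside. For the step at hand, 2.7 kcal/mol plus 1.4 kcal/mol gives 4.1 kcal/mol, beside 4.4 kcal/mol computed in the conductor-like model of toluene; the two lie 0.3 kcal/mol apart, inside the margin; with nothing added the gap would be 1.7 kcal/mol.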